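`C[C:7](=O)[O:3]/[CH:5]=[CH:2]\[CH:9]=[N:1]\C1CC1`

An acetyl group sits on O3 and a cyclopropyl group sits on N1 in this step: `C[C:7](=O)[O:3]/[CH:5]=[CH:2]\[CH:9]=[N:1]\C1CC1>>C[C:7](=O)[N:1](C1CC1)/[CH:9]=[CH:2]\[CH:5]=[O:3]`. As drawn, from left to right, this step is a 1,5-shift of an acyl group from oxygen to nitrogen. Between O3 and N1 runs a chain of three carbons, C5, C2 and C9, each carrying one hydrogen. O3 is the ester oxygen of an acetate and is bonded to C5, and C5 is double-bonded to C2. C2 is singly bonded to C9, and C9 is double-bonded to N1, with the nitrogen end of the chain an imine. C7, the carbonyl carbon of the acetyl group, is the atom that changes partners: the N1-C7 bond forms and the O3-C7 bond breaks. Along the chain, C9-C2 rises to a double bond, C2-C5 drops to a single bond, C5-O3 rises to a double bond, and N1-C9 drops to a single bond. In the product, N1 is an amide nitrogen bearing the acetyl group, the cyclopropyl group and C9, and O3 is the oxygen of an aldehyde at C5. Barriers from the reactant at its lowest located minimum, in electronic energy, in the gas phase, on geometries optimised at B3LYP-D3(BJ)/def2-SVP. The barrier of this step: 14.6 kcal/mol at B3LYP-D3(BJ)/def2-SVP; 16.7 kcal/mol at B3LYP-D3(BJ)/def2-TZVP; the move, +2.1 kcal/mol. The 146 steps of its class computed alike show +2.0 kcal/mol in the median for that change, eight of ten between +0.8 kcal/mol and +2.7 kcal/mol: this step lies inside that span. What to allow for on a next step of this class computed alike: 1.2 kcal/mol around the barrier at B3LYP-D3(BJ)/def2-SVP with the class's median added, as in eight of ten or more of these steps. For this step the sum of 14.6 kcal/mol and the median is 16.6 kcal/mol; the barrier at B3LYP-D3(BJ)/def2-TZVP is 16.7 kcal/mol, 0.1 kcal/mol away, within the allowance; without the median the distance is 2.1 kcal/mol. The 146 steps counted include this step.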